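Study notes on one step: `C[C:5](=[O:7])/[CH:1]=[CH:2]/C(F)(F)F.CO/[CH:9]=[CH:6]\C>>CO[C@H:9]1[O:7][C:5](C)=[CH:1][C@@H:2](C(F)(F)F)[C@H:6]1C`.

The forecaster thought of the carbonyl oxygen O7 and the far alkene carbon C2 as the two ends of a four-atom unit. As drawn, from left to right, this step is a hetero-Diels-Alder reaction of a heterodiene with an alkene. Partner A is `C[C:5](=[O:7])/[CH:1]=[CH:2]/C(F)(F)F`, which bears C1, C2, C5 and O7, and partner B is `C/[CH:6]=[CH:9]\OC`, which bears C6 and C9.

Reading the drawing: in partner A, C1 links C2 to the carbonyl carbon C5, the trifluoromethyl group is on C2, and a methyl group is on C5. In partner B, the methoxy group is on C9 and a methyl group is on C6. C2-C6 and O7-C9 are the new bonds, and they close a ring of six atoms in the product. C9 ends up bonded to two oxygens, O7 and the methoxy oxygen. In the product, C1-C5 has risen to a double bond, while C5-O7, C1-C2 and C6-C9 have each dropped to a single bond.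

The forecaster reasoned that the trifluoromethyl group and the carbonyl would make the four-atom unit strongly electron-poor. It reasoned that the methoxy group would push density onto C6. C6 should then attack C2 as the natural pairing. The forecaster expected C2-C6 to be the shorter forming bond at the transition state. O7-C9 should stay considerably longer, with C9 carrying positive character stabilised by the methoxy oxygen. The forecaster concluded that the transition state would be early because the forming bonds would be long and the ring only partly built. It expected the match between the partners to lower the barrier.

Now the saddle point. The optimised structure has a single imaginary frequency of 454i cm-1, and the path runs in one stage. How long are the two contacts there? For the carbon-carbon contact the geometry gives C2-C6 measuring 1.99 Å at the transition state; the forecast of 2.05 Å for C2-C6 came out 0.06 Å too long, which counts as a hit. The carbon-oxygen contact comes in with O7-C9 measuring 2.42 Å. The forecast of 2.50 Å for O7-C9 came out 0.08 Å too long, which counts as a hit. The product ring has C2-C6 measuring 1.55 Å at the product end of the path and O7-C9 measuring 1.43 Å.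

A convention for the next part: by bond order is meant the Wiberg bond order in the IAO basis, by charge the IAO charge, at B3LYP-D3(BJ)/def2-SVP. How far have the bonds come? The forming pair shows a bond order of 0.51 for C2-C6 at the transition state and a bond order of 0.17 for O7-C9. C2-C6 has covered 52% of the way to its product bond order, and O7-C9 has covered 19% of the way to its product bond order. On average the two forming bonds stand at 35% of their change in bond order. The blind forecast that the transition state would be early holds: the transition state is early. On sequence, along the path O7-C9 lags behind C2-C6, and C2-C6 makes up 84% of the stretching of the two forming bonds in the imaginary mode. The calculation also has a synchronicity of 0.54 at the transition state. The old framework of partner A carries a bond order of 1.32 for C1-C5 at the transition state, a bond order of 1.34 for C2-C1 and a bond order of 1.51 for C5-O7. Partner B has a bond order of 1.35 for C6-C9.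

Which way has charge gone? At this point, partner B has given up 0.34 e of charge at the transition state, and partner A has taken up 0.34 e of charge at the transition state.

Now the energies: unless the sentence names something else, read every energy as electronic energy at ωB97M-V/def2-TZVP on geometries from B3LYP-D3(BJ)/def2-SVP in the gas phase and every barrier as measured from the separated molecules. The frontier orbitals of the separate partners come in here. The gap from the HOMO of partner A to the LUMO of partner B at B3LYP-D3(BJ)/def2-SVP, 8.3 eV, is larger than the gap from the HOMO of partner B to the LUMO of partner A at B3LYP-D3(BJ)/def2-SVP, 3.4 eV. Reaching the saddle geometry has its price for each partner: the electronic distortion energy of partner B at B3LYP-D3(BJ)/def2-SVP in the gas phase, 11.6 kcal/mol, is smaller than that of partner A, 20.2 kcal/mol. Set against that stands an electronic interaction energy of -24.8 kcal/mol between the two distorted partners at the transition state at B3LYP-D3(BJ)/def2-SVP in the gas phase. For the whole step the calculation has a reaction energy that comes to -37.9 kcal/mol between the separate, relaxed molecules of the two sides, in electronic energy at ωB97M-V/def2-TZVP//B3LYP-D3(BJ)/def2-SVP in the gas phase.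

And how high is the climb? There are two versions of it. One is a barrier of 7.1 kcal/mol above the separated molecules, in electronic energy at B3LYP-D3(BJ)/def2-SVP in the gas phase. The other is a barrier of 15.4 kcal/mol above the separated molecules, in electronic energy at ωB97M-V/def2-TZVP//B3LYP-D3(BJ)/def2-SVP in the gas phase. The blind forecast of 14.0 kcal/mol for the barrier in electronic energy above the separated molecules at ωB97M-V/def2-TZVP//B3LYP-D3(BJ)/def2-SVP in the gas phase came out 1.4 kcal/mol too low, which counts as a hit.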